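`COc1cccc([N:1]=[N+:6]=[N-:4])c1.N#C[C:3]#[C:5]C#N`

Start with what sits on the reacting atoms. N1 of the azide carries a benzene ring with a methoxy group in the meta position, and the alkyne carbons C3 and C5 each carry a cyano group. The step as drawn is `COc1cccc([N:1]=[N+:6]=[N-:4])c1.N#C[C:3]#[C:5]C#N>>COc1cccc(-[n:1]2[n:6][n:4][c:5](C#N)[c:3]2C#N)c1`.

The step drawn here, read from left to right, is a 1,3-dipolar cycloaddition of an azide to an alkyne.

Two new bonds form, N1-C3 and N4-C5. The product is a five-membered ring with the aryl group on one nitrogen and a cyano group on each of its two carbons.

Before any calculation, the forecaster reasoned that the two cyano groups would make the alkyne an exceptionally electron-poor partner. It expected the filled orbital of the azide to interact strongly with the empty orbital of the alkyne. The meta methoxy group should matter only weakly. A plain alkyne would face a stiffer climb, and this one should get a clear discount on that. The forecaster also expected a strongly negative reaction energy. It reasoned that an alkyne and an azide would pay out heavily on becoming this ring, and that the high-energy alkyne should push the figure further down.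

Now to the energies, and a word on what gets quoted. Unless something else is named, an energy here is an electronic energy at ωB97M-V/def2-TZVP on geometries from B3LYP-D3(BJ)/def2-SVP in the gas phase and a barrier is counted from the separated molecules. For this saddle point the calculation has a barrier that comes to 15.2 kcal/mol in electronic energy above the separated molecules at ωB97M-V/def2-TZVP//B3LYP-D3(BJ)/def2-SVP in the gas phase. The blind forecast of 13.0 kcal/mol for the barrier in electronic energy above the separated molecules at ωB97M-V/def2-TZVP//B3LYP-D3(BJ)/def2-SVP in the gas phase came out 2.2 kcal/mol too low.

That is the bare electronic figure, and a synthetic chemist will want to see the other kinds. Zero-point energy gives a barrier that comes to 15.7 kcal/mol in electronic energy with zero-point energy above the separated molecules at ωB97M-V/def2-TZVP//B3LYP-D3(BJ)/def2-SVP in the gas phase. Enthalpy brings a barrier that comes to 15.2 kcal/mol in enthalpy above the separated molecules at ωB97M-V/def2-TZVP//B3LYP-D3(BJ)/def2-SVP in the gas phase.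

The free energy of activation is the gap in free energy between the starting point and the saddle point, the quantity tied to the rate at a given temperature. The harmonic treatment yields a barrier that comes to 26.7 kcal/mol in free energy (harmonic, 1 atm) above the separated molecules at ωB97M-V/def2-TZVP//B3LYP-D3(BJ)/def2-SVP in the gas phase. Handling the low modes after Grimme leads to a barrier that comes to 27.6 kcal/mol in free energy (low modes after Grimme, 1 atm) above the separated molecules at ωB97M-V/def2-TZVP//B3LYP-D3(BJ)/def2-SVP in the gas phase. A new standard state brings a barrier that comes to 24.8 kcal/mol in free energy (harmonic, 1 M) above the separated molecules at ωB97M-V/def2-TZVP//B3LYP-D3(BJ)/def2-SVP in the gas phase. With the Grimme treatment, that same standard state gives a barrier that comes to 25.7 kcal/mol in free energy (low modes after Grimme, 1 M) above the separated molecules at ωB97M-V/def2-TZVP//B3LYP-D3(BJ)/def2-SVP in the gas phase.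

So far every count has started from the separated molecules. The two partners also form a complex, and that minimum is a second place to start. From there the calculation has a barrier that comes to 19.7 kcal/mol in electronic energy above the complex of the two partners at ωB97M-V/def2-TZVP//B3LYP-D3(BJ)/def2-SVP in the gas phase. Enthalpy from this start gives a barrier that comes to 18.7 kcal/mol in enthalpy above the complex of the two partners at ωB97M-V/def2-TZVP//B3LYP-D3(BJ)/def2-SVP in the gas phase. The Grimme treatment from this start comes to a barrier that comes to 21.5 kcal/mol in free energy (low modes after Grimme, 1 atm) above the complex of the two partners at ωB97M-V/def2-TZVP//B3LYP-D3(BJ)/def2-SVP in the gas phase.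

That leaves where the step leads. The path has a -67.5 kcal/mol reaction energy in electronic energy between the minima at the two ends of the path at ωB97M-V/def2-TZVP//B3LYP-D3(BJ)/def2-SVP in the gas phase. The step also shows a -59.8 kcal/mol reaction energy in electronic energy between the minima at the two ends of the path at B3LYP-D3(BJ)/def2-SVP in the gas phase. The whole reaction has a -71.9 kcal/mol reaction energy in electronic energy between the separate, relaxed molecules of the two sides at ωB97M-V/def2-TZVP//B3LYP-D3(BJ)/def2-SVP in the gas phase. The blind forecast of -68.0 kcal/mol for the reaction energy in electronic energy between the separate, relaxed molecules of the two sides at ωB97M-V/def2-TZVP//B3LYP-D3(BJ)/def2-SVP in the gas phase came out 3.9 kcal/mol too high.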